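Exam question: trace the step `C[C:9](=[O:6])[CH2:8][B:4](c1ccoc1)c1ccoc1>>C[C:9]([O:6][B:4](c1ccoc1)c1ccoc1)=[CH2:8]` along its path from the reactant end to the product end, and give the position of its transition state and the height of its barrier.

At the reactant end of the path stands `C[C:9](=[O:6])[CH2:8][B:4](c1ccoc1)c1ccoc1`. Boron B4 carries three carbon substituents: two furan rings, each bonded through a ring carbon, and the methylene carbon C8. C8 is bonded to the carbonyl carbon C9, which also bears a methyl group and is doubly bonded to O6. The chain from B4 to O6 runs through C8 and C9. The step drawn here, read from left to right, is a 1,3-shift of boron from carbon to oxygen in an alpha-boryl ketone.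

On the other side of the arrow stands `C[C:9]([O:6][B:4](c1ccoc1)c1ccoc1)=[CH2:8]`. There B4 is bonded to O6 and keeps both furan rings, C9 carries O6 and the methyl group, and C8 is a methylene end doubly bonded to C9. The two drawings differ at these atoms: B4-O6 forms and B4-C8 breaks, in the same step. C8-C9 rises to a double bond, and C9-O6 drops to a single bond. The furan rings and the methyl group are drawn alike on both sides.

For the path itself, energies are given in electronic energy at B3LYP-D3(BJ)/def2-SVP in the gas phase, unless something else is named, and a barrier is counted from the minimum at the reactant end of the path. The bond orders are of Wiberg's kind, in the IAO basis. On the computed path, B4 is the atom to watch, through its distances to O6 and C8: at 2% of the stretch of the path in which the bonds change the electronic energy at B3LYP-D3(BJ)/def2-SVP in the gas phase is 8.9 kcal/mol above the minimum at the reactant end of the path, with B4-O6 at 2.31 Å (bond order 0.13), B4-C8 at 1.61 Å (0.92). The chain B4, C8, C9, O6 stays the part of the molecule to read.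

Where does the transition state lie? The transition state comes at 44% of the stretch of the path in which the bonds change. How far have B4-O6 and B4-C8 changed there, counted by bond order? The two forming and breaking bonds have made 50% of their change in bond order at the transition state, on average: by that measure (under 40% early, over 60% late) it is central; where it lies on the way, in per cent of the stretch, is another measure. How high does the transition state stand above the reactant end? The climb comes out as a 16.9 kcal/mol barrier in electronic energy above the minimum at the reactant end of the path at B3LYP-D3(BJ)/def2-SVP in the gas phase. Beside it stands a 14.0 kcal/mol barrier in electronic energy above the minimum at the reactant end of the path at ωB97M-V/def2-TZVP//B3LYP-D3(BJ)/def2-SVP in the gas phase. The path runs in one stage.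

What distances does B4 have to O6 and C8 on the product side of the transition state? In the calculation, at 50% of the stretch of the path in which the bonds change the electronic energy at B3LYP-D3(BJ)/def2-SVP in the gas phase is 14.9 kcal/mol above the minimum at the reactant end of the path, with B4-O6 at 1.51 Å (bond order 0.80), B4-C8 at 2.03 Å (0.37). The point at 50% of that stretch is not the path's end: its energy stands 28.3 kcal/mol above the minimum at the product end of the path. The step has a -13.4 kcal/mol reaction energy in electronic energy between the minima at the two ends of the path at B3LYP-D3(BJ)/def2-SVP in the gas phase.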